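In `C=CC[N:1]=[N+:4]=[N-:7].c1coc([C:6]#[CH:9])c1>>C=CC[n:1]1[n:4][n:7][cH:9][c:6]1-c1ccco1`, two bonds have to be made, N1-C6 and N7-C9, and none is drawn as breaking. The pairs N1-N4, N4-N7 and C6-C9 stay bonded to one another, as links of the new ring. The product carries a ring of five atoms, N1, N4, N7, C9 and C6, with the allyl group on N1, the furan ring on C6 and a hydrogen on C9. The step drawn here, read from left to right, is a 1,3-dipolar cycloaddition of an azide to an alkyne.

The saddle point and the minima on both sides were optimised at B3LYP-D3(BJ)/def2-SVP in the gas phase, and at the saddle point the reacting atoms form a ring of five atoms. Every further level enters as a single point on those structures. How high does the saddle point stand, and how far does that number differ from level to level?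

For the energies that now come, unless something else is named, barriers are counted from the separated molecules and given in electronic energy, in the gas phase, at B3LYP-D3(BJ)/def2-SVP. The starting figure for the step is a barrier of 13.5 kcal/mol at B3LYP-D3(BJ)/def2-SVP in the gas phase, in electronic energy, above the separated molecules. A single point on the same structures comes to a barrier of 22.0 kcal/mol at B3LYP/def2-SVP//B3LYP-D3(BJ)/def2-SVP in the gas phase, in electronic energy, above the separated molecules. The next entry in the series is a barrier of 12.2 kcal/mol at B3LYP-D3(BJ)/6-31G(d)//B3LYP-D3(BJ)/def2-SVP in the gas phase, in electronic energy, above the separated molecules. Then comes a barrier of 16.6 kcal/mol at M06-2X/6-31G(d)//B3LYP-D3(BJ)/def2-SVP in the gas phase, in electronic energy, above the separated molecules. The series closes with a barrier of 13.3 kcal/mol at PBE0-D3(BJ)/def2-SVP//B3LYP-D3(BJ)/def2-SVP in the gas phase, in electronic energy, above the separated molecules.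

What of the two ends of the step, the separate azide and alkyne on one side and the product on the other? The calculation places them at a reaction energy of -76.3 kcal/mol at B3LYP-D3(BJ)/def2-SVP in the gas phase, in electronic energy, between the separate, relaxed molecules of the two sides. The first single point yields a reaction energy of -68.7 kcal/mol at B3LYP/def2-SVP//B3LYP-D3(BJ)/def2-SVP in the gas phase, in electronic energy, between the separate, relaxed molecules of the two sides. The second yields a reaction energy of -77.0 kcal/mol at B3LYP-D3(BJ)/6-31G(d)//B3LYP-D3(BJ)/def2-SVP in the gas phase, in electronic energy, between the separate, relaxed molecules of the two sides. The third comes to a reaction energy of -80.9 kcal/mol at M06-2X/6-31G(d)//B3LYP-D3(BJ)/def2-SVP in the gas phase, in electronic energy, between the separate, relaxed molecules of the two sides. The fourth stands at a reaction energy of -85.7 kcal/mol at PBE0-D3(BJ)/def2-SVP//B3LYP-D3(BJ)/def2-SVP in the gas phase, in electronic energy, between the separate, relaxed molecules of the two sides.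

That leaves the barrier of each single point beside the one from the geometry's own level, taken in the same order. For the first entry, with B3LYP-D3(BJ)/def2-SVP as the reference, B3LYP/def2-SVP//B3LYP-D3(BJ)/def2-SVP gives a barrier, counted from the separated molecules, that is 8.5 kcal/mol higher, in electronic energy in the gas phase. For the second, with B3LYP-D3(BJ)/def2-SVP as the reference, B3LYP-D3(BJ)/6-31G(d)//B3LYP-D3(BJ)/def2-SVP gives a barrier, counted from the separated molecules, that is 1.3 kcal/mol lower, in electronic energy in the gas phase. For the third, with B3LYP-D3(BJ)/def2-SVP as the reference, M06-2X/6-31G(d)//B3LYP-D3(BJ)/def2-SVP gives a barrier, counted from the separated molecules, that is 3.1 kcal/mol higher, in electronic energy in the gas phase. For the fourth, with B3LYP-D3(BJ)/def2-SVP as the reference, PBE0-D3(BJ)/def2-SVP//B3LYP-D3(BJ)/def2-SVP moves the barrier, counted from the separated molecules, by no more than 0.2 kcal/mol, in electronic energy in the gas phase: the two values count as about the same. Outside that comparison, ωB97M-V/def2-TZVP, which benchmarks usually find more accurate, gives this step a barrier of 18.9 kcal/mol and a reaction energy of -75.6 kcal/mol on the same geometries.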